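In `C[SiH:2](C)[O:5]/[CH:7]=[CH:4]\[CH:9]=[N:1]\c1ccc(C#N)cc1>>C[SiH:2](C)[N:1](c1ccc(C#N)cc1)/[CH:9]=[CH:4]\[CH:7]=[O:5]` the bond to be made is N1-Si2 and the bond to be broken is O5-Si2. As drawn, from left to right, this step is a 1,5-shift of a silyl group from oxygen to nitrogen. The reactant is an open chain of five atoms, O5, C7, C4, C9 and N1, with a silyl group on one end and an aryl ring on the other. Si2 bears two methyl groups and one hydrogen besides O5. O5 is singly bonded to Si2 and to C7. C7 and C4 share a carbon-carbon double bond, drawn with O5 and C9 cis across it. C4 and C9 are joined by a single bond. C9 and N1 share the double bond of an imine, drawn with C4 and the aryl ring trans across it. The aryl ring on N1 is a benzene ring with a cyano group para to N1. Each of C7, C4 and C9 bears one hydrogen, and no formal charge is drawn on any atom. In the product `C[SiH:2](C)[N:1](/[CH:9]=[CH:4]\[CH:7]=[O:5])c1ccc(C#N)cc1`, N1-Si2 is a new bond and N1 bears Si2, the aryl ring and C9 through three single bonds. N1-C9 drops to a single bond, C9-C4 rises to a double bond, C4-C7 drops to a single bond, and C7-O5 rises to a double bond. C7 is now an aldehyde carbon, and O5 is a carbonyl oxygen bonded to C7 alone. Counted from the reactant at its lowest located minimum: electronic energies, gas phase, geometries from B3LYP-D3(BJ)/def2-SVP throughout. At B3LYP/def2-SVP this step's barrier is 10.3 kcal/mol, at B3LYP-D3(BJ)/def2-SVP 8.4 kcal/mol: a move by -1.9 kcal/mol. Among the 64 steps of its class computed alike the median move is -1.5 kcal/mol; between -4.2 kcal/mol and -0.7 kcal/mol lie eight of ten: this step lies inside that span. Here the allowance outweighs the class's median move, -1.5 kcal/mol; what carries over to a next step computed alike is the barrier at B3LYP/def2-SVP plus the class's median, with an allowance of 2.7 kcal/mol, as an estimate of the barrier at B3LYP-D3(BJ)/def2-SVP: of the steps counted, eight of ten or more bear that out. For this step the sum of 10.3 kcal/mol and the median is 8.8 kcal/mol; the barrier at B3LYP-D3(BJ)/def2-SVP is 8.4 kcal/mol, 0.4 kcal/mol away, within the allowance; without the median the distance is 1.9 kcal/mol. This step is one of the 64 steps counted.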